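What has to be made and what has to be broken in `CO[C:4]1=[CH:3][CH:5]=[CH:8]CC1.CC[C:1]#[C:2]C(C)=O>>CC[C:1]1=[C:2](C(C)=O)[C@@:4]2(OC)CC[C@@H:8]1[CH:5]=[CH:3]2`? Two bonds form, C4-C2 and C8-C1, and no bond breaks. The remaining changes are changes of drawn order. C2-C1 is a triple bond on the left and a double bond on the right. C4-C3 and C5-C8 each drop to a single bond, and C3-C5 rises to a double bond. What sits on these atoms? C4 carries the methoxy group, C2 the acetyl group and C1 the ethyl group. C4 and C8 belong to a ring of six atoms in the left-hand molecule, and its two methylene groups stay in place on the right, where C4 and C8 are linked by three bridges.

The step drawn here, read from left to right, is a Diels-Alder reaction with an alkyne as the dienophile. Turning an acyl group about its bond to the alkyne carbon can give more than one saddle point, and only one of them is given here, so its barrier is not shown to be the lowest; in a check of twelve reactions of ester and ketone alkynes (b3lyp-d3bj with def2-svp, three starts each, one group turned) two or three were found, the next about as high as the lowest on ten.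

A drawing holds no energy, and a sceptic has to ask where any barrier comes from. Where was the geometry found? The saddle point and the minima on both sides were optimised at B3LYP-D3(BJ)/def2-SVP, and at the saddle point the reacting atoms form a ring of six atoms. Each other level here is a single point on those geometries. Two questions stay open: how high is the barrier, and how far does its number differ from level to level?

The setting, unless another is named: electronic energy, B3LYP-D3(BJ)/def2-SVP, the gas phase, with a barrier measured from the separated molecules. For this step the calculation finds a barrier that comes to 9.8 kcal/mol in electronic energy above the separated molecules at B3LYP-D3(BJ)/def2-SVP in the gas phase. What does a single point with another basis set and no dispersion term in its name return? It returns a barrier that comes to 22.2 kcal/mol in electronic energy above the separated molecules at B3LYP/6-31G(d)//B3LYP-D3(BJ)/def2-SVP in the gas phase. What comes with another functional name on the basis set of the geometry? The answer is a barrier that comes to 8.9 kcal/mol in electronic energy above the separated molecules at PBE0-D3(BJ)/def2-SVP//B3LYP-D3(BJ)/def2-SVP in the gas phase. One single point remains, and it brings a barrier that comes to 18.6 kcal/mol in electronic energy above the separated molecules at ωB97X-D/def2-TZVP//B3LYP-D3(BJ)/def2-SVP in the gas phase.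

Does the energy between the two sides of the step need the same caution? The starting entry is a reaction energy that comes to -44.5 kcal/mol in electronic energy between the separate, relaxed molecules of the two sides at B3LYP-D3(BJ)/def2-SVP in the gas phase. The next single point brings a reaction energy that comes to -30.8 kcal/mol in electronic energy between the separate, relaxed molecules of the two sides at B3LYP/6-31G(d)//B3LYP-D3(BJ)/def2-SVP in the gas phase. Then comes a reaction energy that comes to -53.5 kcal/mol in electronic energy between the separate, relaxed molecules of the two sides at PBE0-D3(BJ)/def2-SVP//B3LYP-D3(BJ)/def2-SVP in the gas phase. The remaining single point brings a reaction energy that comes to -41.9 kcal/mol in electronic energy between the separate, relaxed molecules of the two sides at ωB97X-D/def2-TZVP//B3LYP-D3(BJ)/def2-SVP in the gas phase.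

How large is each difference in the barrier, taken against the level of the geometry? With B3LYP-D3(BJ)/def2-SVP as the reference, B3LYP/6-31G(d)//B3LYP-D3(BJ)/def2-SVP gives a barrier, counted from the separated molecules, that is 12.4 kcal/mol higher, in electronic energy in the gas phase. For the second single point, with B3LYP-D3(BJ)/def2-SVP as the reference, PBE0-D3(BJ)/def2-SVP//B3LYP-D3(BJ)/def2-SVP moves the barrier, counted from the separated molecules, by no more than 0.9 kcal/mol, in electronic energy in the gas phase: the two values count as about the same. For the third, with B3LYP-D3(BJ)/def2-SVP as the reference, ωB97X-D/def2-TZVP//B3LYP-D3(BJ)/def2-SVP gives a barrier, counted from the separated molecules, that is 8.8 kcal/mol higher, in electronic energy in the gas phase.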